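Every bond in this molecule survives the step intact, and the rings, the nitro group, the methyl group and the benzyl group all keep their places, with start and end drawn alike: `c1cc(ccc1)CN(C)c1nc[c:8]([c:3]([n:1]1)-[n:7]1[cH:5]cn[c:9]1[CH3:4])[N+:2]([O-])=[O:10]`. The moving part is the N7-C3 bond, which joins an imidazole ring to a pyrimidine ring. No bond forms or breaks: this is a turn about the bond linking two aromatic rings, by way of the flat form. A methyl group and a benzyl group share the amino nitrogen on the far side of the pyrimidine ring, well away from that bond. The source of coordinates and energies is the neural network potential OrbMol v2. Of the four atoms beside the axis, C9 bears a methyl group, C5 bears a hydrogen, C8 bears a nitro group and N1 is bare.

The forecaster had only the drawing and the motion to work from. The forecaster reasoned that neither ring could lie flat against the other at the start, with the nitro group on C8 and the methyl on C9 both crowding the junction, and pictured a strongly twisted minimum with the nitro group turned partly out of its ring plane. The flat form on the path looked like the kinder of the available pair, for the methyl on C9 sat beside N1, which offered only a lone pair and perhaps a weak attraction to a methyl hydrogen. H5 on C5 pointed towards the nitro side, and the forecaster judged that this somewhat acidic hydrogen could rest against a nitro oxygen only if the nitro group twisted further and the angles at C3 splayed outward. The cost at that point was taken as a moderate mix of methyl strain, nitro twisting and angle opening, offset a little by regained conjugation between the donor imidazole nitrogen and the acceptor pyrimidine and by the weak hydrogen contact. The benzyl amino group was dismissed as too distant to matter beyond enriching the ring slightly. On that reasoning the forecaster committed to a modest barrier.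

The calculation can now be set beside that reasoning, geometry first and energy after. The potential imitates ωB97M-V in def2-TZVPD. At the saddle point C9 faces N1 and C5 faces C8. A second flat form, C9 beside C8, was left out. The angle between the two ring planes moves from about 40° through 12° in the transition state to about 35°. For the twist at the start the forecast was 58°, about 18° too wide. The dihedral angle C9-N7-C3-C8 measures 163° in the transition structure. Contacts on both edges of the imidazole ring mark the passage. Where C9 passes N1, H4···N1 closes to 2.61 Å in the transition structure, and where C5 passes C8, H5···O10 closes to 2.08 Å in the transition state. The angle C5-N7-C3 passes from 126° before the turn to 128° in the transition state and to 126° after the turn. A turn about C8-N2 comes with the motion. The energy profile completes the account. The measure is gas-phase electronic energy, from the starting form. The path requires a climb of 5.0 kcal/mol to the saddle point. The path was traced from a single starting conformer. The second minimum sits 1.5 kcal/mol above the first, which leaves a barrier of 3.5 kcal/mol for the way back. For the barrier the guess, 5.0 kcal/mol, equals what was computed.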